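In `CC[C@H:7]1[O:3][C:4](=O)[C:8]1(C)C>>CC[CH:7]=[C:8](C)C.O=[C:4]=[O:3]` two bonds have to break, C8-C4 and C7-O3, and two others, C8-C7 and O3-C4, each rise to a double bond. As drawn, from left to right, this step is a loss of carbon dioxide from a beta-lactone ([2+2] cycloreversion to an alkene). The reactant `CC[C@H:7]1[O:3][C:4](=O)[C:8]1(C)C` is a neutral molecule built on a four-membered ring, in which the ring atoms run O3, C4, C8, C7 and C7 is joined back to O3. All four ring bonds are on the list of changing bonds, and no bond outside the ring is on it. C4 is the carbonyl carbon of the cyclic ester: it carries a doubly bonded oxygen outside the ring and singly bonded neighbours in O3 and C8. O3 is the ring oxygen, with C4 and C7 as its two neighbours. C8 is a quaternary carbon: it bears two methyl groups, and its ring neighbours are C4 and C7. C7 is the stereocentre of the molecule, and it bears one hydrogen and an ethyl group beside its ring neighbours O3 and C8. The seven carbons of the reactant part into a six-carbon fragment and a one-carbon fragment. The new double bond between C8 and C7 makes the alkene `CC[CH:7]=[C:8](C)C`, in which C8 bears the two methyl groups and C7 bears the hydrogen and the ethyl group, and C7 is a stereocentre no longer. The new double bond between O3 and C4 makes carbon dioxide, `O=[C:4]=[O:3]`, in which C4 bears two oxygens and nothing else. Gas phase, electronic energies, barriers from the reactant at its lowest located minimum; the geometries come from B3LYP-D3(BJ)/def2-SVP. At M06-2X/def2-TZVP this step's barrier is 41.3 kcal/mol, at ωB97M-V/def2-TZVP 40.6 kcal/mol: a move by -0.7 kcal/mol. Over 166 steps of the class, computed alike, that change has a median of -0.6 kcal/mol; its middle eight tenths run from -1.2 kcal/mol to 0.0 kcal/mol: this step lies inside that span. Add the class's median to a barrier at M06-2X/def2-TZVP: in eight of ten or more of these steps the sum lay within 0.6 kcal/mol of the barrier at ωB97M-V/def2-TZVP; on a next step of the class allow for as much. For this step the sum is 40.7 kcal/mol and the barrier at ωB97M-V/def2-TZVP 40.6 kcal/mol: 0.1 kcal/mol apart, within the allowance.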